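Student: What happens, bond by bond, when this three-atom molecule meets the alkyne, and how high is the climb?

Tutor: Let us begin at the reactant end of the path, with the two partners just as they are drawn. The reaction is `[CH:1]#[N+:9][NH-:3].c1ccc(C[C:2]#[CH:8])nc1>>c1ccc(C[c:2]2[nH:3][n:9][cH:1][cH:8]2)nc1`.

Take the chain `[CH:1]#[N+:9][NH-:3]` on its own. C1 carries one hydrogen and is joined by a triple bond to N9, which bears the positive formal charge. N9 is joined in turn to N3, which bears the negative formal charge and one hydrogen. The other partner is `c1ccc(C[C:2]#[CH:8])nc1`. Here C8 is the terminal carbon of the triple bond and holds a hydrogen, while C2 is the inner carbon and holds the methylene group, which links it to a pyridine ring of six atoms at the carbon next to the ring nitrogen.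

Now compare the two sides of the arrow. On the right, C1 is bonded to C8 and N3 is bonded to C2, and those are the two bonds that form. The chain and the alkyne carbons end up in one ring of five atoms, running N3, N9, C1, C8, C2 around the ring. C1-N9 and C8-C2, both triple on the left, stand inside that ring on the right. The hydrogen stays on N3, and the methylene group stays on C2.

The step drawn here, read from left to right, is a 1,3-dipolar cycloaddition of a nitrile imine to an alkyne.

We need two conventions for the walk along the path. Unless something else is named, barriers are counted from the complex of the two partners and given in electronic energy, in the gas phase, at B3LYP-D3(BJ)/def2-SVP. Likewise, charges are IAO charges and bond orders are Wiberg bond orders in the IAO basis.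

Where does the transition state lie? 23% of the stretch of the path in which the bonds change lies before the transition state. Keep your eye on the pairs C1, C8 and N3, C2: the point at 23% of the stretch of the path in which the bonds change has an electronic energy at B3LYP-D3(BJ)/def2-SVP in the gas phase of 13.2 kcal/mol above the complex of the two partners, with 2.36 Å for C1-C8 (bond order 0.25), 2.33 Å for N3-C2 (0.22).

How high is the barrier? The climb comes out as a barrier that comes to 13.2 kcal/mol above the complex of the two partners, in electronic energy at B3LYP-D3(BJ)/def2-SVP in the gas phase. Beside it stands a barrier that comes to 14.5 kcal/mol above the complex of the two partners, in electronic energy at ωB97M-V/def2-TZVP//B3LYP-D3(BJ)/def2-SVP in the gas phase.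

How far have the two forming bonds come at the transition state? The two forming bonds have made 18% of their change in bond order at the transition state, on average: by that measure (under 40% early, over 60% late) it is early; where it lies on the way, in per cent of the stretch, is another measure. The path has a single stage.

Look once more at C1-C8 and N3-C2: the point at 96% of the stretch of the path in which the bonds change has an electronic energy at B3LYP-D3(BJ)/def2-SVP in the gas phase of 91.6 kcal/mol below the complex of the two partners, with 1.49 Å for C1-C8 (bond order 1.24), 1.46 Å for N3-C2 (1.17). At 96% of that stretch the path is not yet at its end: the energy there lies 12.4 kcal/mol above the minimum at the product end of the path. The calculation gives a reaction energy of -104.0 kcal/mol between the minima at the two ends of the path, in electronic energy at B3LYP-D3(BJ)/def2-SVP in the gas phase.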